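Let us start with what stands on the board. The diene partner `CC[c:8]1o[cH:1][cH:2][cH:3]1` is a five-membered ring with one oxygen; C8 carries an ethyl group, C1 carries only hydrogen, and both are joined to the ring oxygen. The other partner `O=C[C:9](Cl)=[CH2:4]` has a double bond C4-C9, where C4 is a plain methylene end and C9 bears both a chlorine and a formyl group. In the product `CC[C@@:8]12O[C@@H:1]([CH:2]=[CH:3]1)[C@@:9](Cl)(C=O)[CH2:4]2` the bond C8-C4 forms and the bond C1-C9 forms. C3-C2 rises to a double bond, while C8-C3, C2-C1 and C4-C9 each drop to a single bond. The reacting atoms make a ring of six at the saddle point, in the endo arrangement with the s-cis aldehyde.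

What would one say without any calculation? The forecaster reasoned that formyl and chlorine together should pull electron density from the double bond, and that this should pair well with the ethyl-bearing ring and keep the climb in check. It reasoned that this pairing of ends should cost something against the opposite orientation. The forecaster expected the new fully substituted carbon at C9 to add to the cost as well. For the product side, the forecaster argued that two new single bonds should release energy, but that the ring's lost stabilisation and the bridged skeleton should take part of it back.

Now we need a convention: barriers are counted from the separated molecules; unless something else is named they are given in electronic energy, in the gas phase, at ωB97M-V/def2-TZVP//B3LYP-D3(BJ)/def2-SVP. With that fixed, we write down for this saddle point a barrier of 16.1 kcal/mol in electronic energy above the separated molecules at ωB97M-V/def2-TZVP//B3LYP-D3(BJ)/def2-SVP in the gas phase. On the height of the climb, the blind forecast of 17.0 kcal/mol for the barrier in electronic energy above the separated molecules at ωB97M-V/def2-TZVP//B3LYP-D3(BJ)/def2-SVP in the gas phase was 0.9 kcal/mol too high, which counts as a hit. Across to the bicyclic product we have a -14.1 kcal/mol reaction energy in electronic energy between the separate, relaxed molecules of the two sides at ωB97M-V/def2-TZVP//B3LYP-D3(BJ)/def2-SVP in the gas phase. The blind forecast of -13.0 kcal/mol for the reaction energy in electronic energy between the separate, relaxed molecules of the two sides at ωB97M-V/def2-TZVP//B3LYP-D3(BJ)/def2-SVP in the gas phase was 1.1 kcal/mol too high, which counts as a hit.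

The same geometries can be given to other levels, and the barrier in electronic energy above the separated molecules in the gas phase, always with the saddle point and the minima on both sides as optimised at B3LYP-D3(BJ)/def2-SVP, comes to 11.1 kcal/mol at B3LYP-D3(BJ)/def2-SVP, 14.4 kcal/mol at B3LYP-D3(BJ)/def2-TZVP, 8.0 kcal/mol at PBE0-D3(BJ)/def2-SVP, 14.4 kcal/mol at ωB97X-D/def2-SVP and 16.1 kcal/mol at ωB97M-V/def2-TZVP. Against the geometry's own level we go one by one: going from B3LYP-D3(BJ)/def2-SVP to B3LYP-D3(BJ)/def2-TZVP//B3LYP-D3(BJ)/def2-SVP, in electronic energy in the gas phase, raises the barrier, counted from the separated molecules, by 3.3 kcal/mol. With another functional, going from B3LYP-D3(BJ)/def2-SVP to PBE0-D3(BJ)/def2-SVP//B3LYP-D3(BJ)/def2-SVP, in electronic energy in the gas phase, lowers the barrier, counted from the separated molecules, by 3.1 kcal/mol. And for the remaining one, going from B3LYP-D3(BJ)/def2-SVP to ωB97X-D/def2-SVP//B3LYP-D3(BJ)/def2-SVP, in electronic energy in the gas phase, raises the barrier, counted from the separated molecules, by 3.3 kcal/mol.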